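I start with the drawing and with what sits where. The step is `CC(=O)O[C:6]1=[CH:5][C:7](=O)[C@H:1]1C#N>>CC(=O)O/[C:6]([CH:5]=[C:7]=O)=[CH:1]\C#N`. C1 carries the cyano group and one hydrogen. C6 carries the acetoxy group through its oxygen. C7 is the ring carbonyl carbon. C5 sits between C6 and C7 and carries one hydrogen. C1 is joined to both C6 and C7, so the two groups stand on neighbouring ring atoms. The ring as drawn has four members and holds one carbon-carbon double bond.

Now the bonds. C7-C1 breaks. No new connection appears between atoms that were apart. C7-C5 rises to a double bond, so C7 ends up with two double bonds, one to C5 and one to its oxygen. C6-C1 rises to a double bond. C5-C6 drops to a single bond. On the right-hand side I read an open chain. C6 still holds the acetoxy group, C1 still holds the cyano group, and C7 stands at the end of the chain with its oxygen.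

As drawn, from left to right, this step is an electrocyclic ring opening of a cyclobutenone to a vinylketene.

What should the two groups do to the climb? The forecaster reasoned from the barrier of the unsubstituted ring opening. It reasoned that the acetoxy oxygen on C6 would feed electron density into the developing system. It reasoned that the cyano group on C1 would stabilise the partial radical or anionic character at that carbon. Both groups should lower the barrier somewhat. Opening the ring should pull the reaction forward, and breaking a carbon-carbon bond should push it back. The forecaster pictured C7-C1 clearly stretched at the transition state and the new conjugation only partly established. That transition state should sit near the middle of the path. The forecaster argued that one bond-breaking event through one transition state would make a path of one stage.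

I commit to those as the points to test. Now I need energies and bond orders. Barriers are counted from the minimum at the reactant end of the path; unless something else is named they are given in electronic energy, in the gas phase, at B3LYP-D3(BJ)/def2-SVP. By bond order is meant the Wiberg bond order in the IAO basis, by charge the IAO charge.

The bond to watch is C7-C1. 5% into the stretch of the path in which the bonds change, the electronic energy at B3LYP-D3(BJ)/def2-SVP in the gas phase stands at 6.3 kcal/mol above the minimum at the reactant end of the path; C7-C1 is 1.69 Å long (bond order 0.78).

Now the top of the climb. Where does the transition state lie? The transition state lies at 59% of the stretch of the path in which the bonds change. I stay with C7-C1 at that spot. 59% into the stretch of the path in which the bonds change, the electronic energy at B3LYP-D3(BJ)/def2-SVP in the gas phase stands at 15.5 kcal/mol above the minimum at the reactant end of the path; C7-C1 is 2.14 Å long (bond order 0.38).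

At 59% of that stretch the path is not yet at its end: the energy there lies 20.8 kcal/mol above the minimum at the product end of the path. The step has a -5.3 kcal/mol reaction energy in electronic energy between the minima at the two ends of the path at B3LYP-D3(BJ)/def2-SVP in the gas phase.

How high is the climb? The calculation gives a barrier in electronic energy above the minimum at the reactant end of the path at B3LYP-D3(BJ)/def2-SVP in the gas phase that comes to 15.5 kcal/mol. Right beside it I set a barrier in electronic energy above the minimum at the reactant end of the path at ωB97M-V/def2-TZVP//B3LYP-D3(BJ)/def2-SVP in the gas phase that comes to 19.6 kcal/mol.

On the height of the climb, the blind forecast of 27.0 kcal/mol for the barrier in electronic energy above the minimum at the reactant end of the path at B3LYP-D3(BJ)/def2-SVP in the gas phase lies 11.5 kcal/mol over the calculated value. Concerning where the saddle point sits, the blind forecast that the transition state would be central holds: judged by how far the bond changes have come, the transition state is central. The forecast that the path would run in one stage holds: along the path the bonds change in one stage.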